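At the reactant end of the path every bond is still as drawn on the left of this scheme: `C1CC1[N+:4](=[CH2:1])[O-:3].CO[C:9](C)=[CH2:2]>>CO[C@:9]1(C)[CH2:1][N:4](C2CC2)[O:3][CH2:2]1`. The step drawn here, read from left to right, is a 1,3-dipolar cycloaddition of a nitrone to an alkene.

The nitrone `C1CC1[N+:4](=[CH2:1])[O-:3]` has a cyclopropyl group on N4. N4 carries the formal positive charge and is doubly bonded to the methylene carbon C1 and singly bonded to O3, and O3 carries the formal negative charge. The alkene `CO[C:9](C)=[CH2:2]` has a terminal methylene carbon, C2, doubly bonded to C9, and C9 bears a methoxy group and a methyl group.

Reading the two sides against each other, two bonds form: C1-C9 joins the methylene end of the nitrone to the substituted alkene carbon, and O3-C2 joins the oxygen to the methylene end of the alkene. C1-N4 drops to a single bond, and C9-C2 drops to a single bond. The product, `CO[C@@:9]1(C)[CH2:2][O:3][N:4](C2CC2)[CH2:1]1`, holds a five-membered ring. Going round it from C9 one meets C1, N4, O3 and C2; the cyclopropyl group stays on N4, and the methoxy and methyl groups stay on C9. The path discussed here has an endo transition state, with methyl as the reference group on the alkene, and its reacting atoms form a ring of five atoms.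

The drawing settles which atoms are joined. It leaves open the energy of the step and the place of its transition state along the path.

For the energies, the setting, unless another is named: electronic energy, B3LYP-D3(BJ)/def2-SVP, the gas phase, with a barrier measured from the complex of the two partners. For the bonds, by bond order is meant the Wiberg bond order in the IAO basis, by charge the IAO charge. The path runs in one stage.

The atoms to look at are C1 and C9 on one side, O3 and C2 on the other. 2% of the way along the stretch of the path in which the bonds change, the electronic energy at B3LYP-D3(BJ)/def2-SVP in the gas phase lies 10.2 kcal/mol above the complex of the two partners; C1-C9 measures 2.62 Å (bond order 0.05), O3-C2 measures 2.51 Å (0.05).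

Where does the transition state lie on this stretch? The transition state is reached at 50% of the stretch of the path in which the bonds change.

How far have the two forming bonds come by then? Early or late is judged here by the bond orders: on average the two forming bonds have come 45% of their way at the transition state (early under 40%, late over 60%), which makes it central; the place on the way, in per cent of the stretch, is a second measure.

How high is the barrier? The calculation gives the step a 25.2 kcal/mol barrier at B3LYP-D3(BJ)/def2-SVP in the gas phase, in electronic energy, above the complex of the two partners. Beside it stands a 28.5 kcal/mol barrier at ωB97M-V/def2-TZVP//B3LYP-D3(BJ)/def2-SVP in the gas phase, in electronic energy, above the complex of the two partners.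

At the transition state the pairs to read are C1 with C9 and O3 with C2. 50% of the way along the stretch of the path in which the bonds change, the electronic energy at B3LYP-D3(BJ)/def2-SVP in the gas phase lies 25.2 kcal/mol above the complex of the two partners; C1-C9 measures 2.06 Å (bond order 0.46), O3-C2 measures 2.08 Å (0.40).

At 50% of that stretch the path is not yet at its end: the energy there lies 38.0 kcal/mol above the minimum at the product end of the path. The computed step has a reaction energy of -12.8 kcal/mol at B3LYP-D3(BJ)/def2-SVP in the gas phase, in electronic energy, between the minima at the two ends of the path.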